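Which bonds change in this step, and what number should I carry from it to the next step of its kind?

Let us start from the step as drawn: `CCC/C(C)=[C:1]1\[CH2:6][C:5](=O)[O:8]1>>CCCC(C)=[C:1]=[O:8].O=[C:5]=[CH2:6]`.

The step drawn here, read from left to right, is a [2+2] cycloreversion of a 4-alkylidene beta-lactone to two ketenes.

The reactant, `CCC/C(C)=[C:1]1\[CH2:6][C:5](=O)[O:8]1`, holds a four-membered ring. C1 carries the alkylidene group: a double bond out of the ring to a carbon that bears a methyl group and a propyl group. C5 is the carbonyl carbon, with its oxygen outside the ring. C6 is a methylene carbon with two hydrogens. O8 is the ring oxygen, bonded to C1 and C5.

Now look at what is gone on the product side. C6-C1 breaks, and C5-O8 breaks. These two bonds lie opposite each other in the ring. The other two ring bonds remain, each between the same atoms as before. C6-C5 rises to a double bond. O8-C1 rises to a double bond. No bond forms between atoms that were apart in the reactant.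

The product side holds two separate molecules. One ketene, `CCCC(C)=[C:1]=[O:8]`, has C1 as its central carbon and O8 as its oxygen, with the methyl and propyl groups on its far carbon. The other ketene, `[CH2:6]=[C:5]=O`, has C5 as its central carbon and C6 as its methylene end.

Each reaction energy is the difference between the separate, relaxed molecules of the two sides: what the product side has, less what the reactant side has; the geometries, the harmonic frequencies and the energies all come from one level, B3LYP-D3(BJ)/def2-SVP in the gas phase; throughout this class one molecule becomes two.

This step has an electronic reaction energy of 31.3 kcal/mol; with zero-point energy it stands at 26.4 kcal/mol: a correction of -4.9 kcal/mol.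

Every vibration keeps some energy even at absolute zero, its zero-point energy; one molecule ends as two, so some vibrations have turned into free motion, and the product side holds less zero-point energy.

Taking every class together, over 8,144 computed steps in which one molecule becomes two, none larger than 24 non-hydrogen atoms, the median correction is -3.8 kcal/mol, four in five from -5.0 kcal/mol to -2.4 kcal/mol; for a step whose class is not counted, that gives: electronic reaction energy less 3.8 kcal/mol, margin 1.4 kcal/mol.

Counting this class alone, 54 steps give a median correction of -4.9 kcal/mol, four in five between -5.3 kcal/mol and -4.5 kcal/mol; this step's own correction lies inside that range.

Knowing the class sharpens the estimate: take 4.9 kcal/mol off the electronic reaction energy of a further step to reach the one with zero-point energy, margin 0.4 kcal/mol, that range's farthest reach from its median; what the margin covers is the correction's spread, not the error of a reaction energy.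

On this step the coarser rule gives 27.5 kcal/mol against 26.4 kcal/mol computed: 1.1 kcal/mol apart, inside the coarser rule's margin of 1.4 kcal/mol.

With the class's median, 31.3 kcal/mol less 4.9 kcal/mol, the estimate for this step, 26.4 kcal/mol, meets the computed value to the tenth; the nearer estimate is the class's.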